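`CC(C)[C:7]1=[C:5](Cl)[C:8](=[O:1])[C:4](=[O:6])[O:3]1>>CC(C)[C:7]([C:5](Cl)=[C:8]=[O:1])=[O:3].[C-:4]#[O+:6]`

`CC(=O)OC[C:7]1=[C:5](Cl)[C:8](=[O:1])[C:4](=[O:6])[O:3]1>>CC(=O)OC[C:7]([C:5](Cl)=[C:8]=[O:1])=[O:3].[C-:4]#[O+:6]`

Read from left to right, both reactions drawn here are of one class: each is a loss of carbon monoxide from a furan-2,3-dione to an alpha-oxoketene.

The single change between the two structures is the group on C7: an isopropyl group in the isopropyl member, an acetoxymethyl group in the acetoxymethyl member. Each reactant contains a five-membered ring with one ring oxygen and two adjacent carbonyl groups. Going round that ring, C7 is double-bonded to C5, which carries the chlorine; C5 is joined to the carbonyl carbon C8, which bears O1; C8 is joined to the carbonyl carbon C4, which bears O6; C4 is joined to the ring oxygen O3, and O3 is bonded to C7, completing the ring. In both members no bond forms, and O3-C4 and C4-C8 break. C4 departs with O6 as carbon monoxide. The ring opens to a chain: O3-C7 rises to a double bond, giving a ketone at C7; C5-C7 drops to a single bond; C8-C5 rises to a double bond, giving the ketene unit of C5, C8 and O1; in the departing carbon monoxide, C4-O6 rises to a triple bond. The changed group stands on C7, which is no end of either broken bond and lies next to O3, an atom that loses a bond. The products are carbon monoxide and the chlorinated alpha-oxoketene bearing the group on its ketone carbon.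

Every barrier below is an electronic energy at B3LYP-D3(BJ)/def2-SVP; which barrier is the lower is said only for gaps over 1.0 kcal/mol; the energies in both media rest on the geometries optimised in the gas phase; the zero of both barriers is the reactant at its lowest located minimum. In the gas phase, the isopropyl member has a barrier of 30.7 kcal/mol and the acetoxymethyl member one of 30.1 kcal/mol; the gap, 0.6 kcal/mol, is too close to call. The isopropyl member comes to a barrier of 34.2 kcal/mol in a conductor-like polarizable continuum model of acetonitrile, the acetoxymethyl member to one of 33.0 kcal/mol; between the two lies a gap of 1.2 kcal/mol, the acetoxymethyl member being the lower. Set against the gas phase, the conductor-like model of acetonitrile moves the isopropyl member's barrier by +3.5 kcal/mol and the acetoxymethyl member's by +2.9 kcal/mol; with its sign, as the acetoxymethyl member's barrier less the isopropyl member's, the gap reads -0.6 kcal/mol and then -1.2 kcal/mol: a move of 0.6 kcal/mol. Among 345 counted pairs that 238 reactions of the class form, the median size of a barrier's move is 3.0 kcal/mol, that of a gap's move 0.4 kcal/mol; 0.9 kcal/mol or less is the move of eight gaps in ten; where the gap is called in the gas phase, in 196 pairs, the order holds in the conductor-like model of acetonitrile in 183, turns in none and is too close to call in 13; this pair is one of those counted. When a further pair of the class is taken up, the gap in the gas phase carries over to the conductor-like model of acetonitrile as it is, within 0.9 kcal/mol in eight cases of ten; against a gap's 0.4 kcal/mol, a barrier's own median move is 3.0 kcal/mol: twice as much or more; these numbers leave aside how near the continuum model comes to the truth. Worked on this pair: a move of 0.6 kcal/mol, within the allowance of 0.9 kcal/mol; and an order that cannot be called in the gas phase is called in the conductor-like model of acetonitrile: the lower barrier is the acetoxymethyl member's.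

How often such an estimate holds was counted on some computed cases of the class; for further cases it may hold less often.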